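`C/[N+:4]([CH2-:2])=[CH:5]/c1ccc(F)cc1.Br[C:9]#[CH:8]`

The bonds to be made are C5-C8 and C2-C9, and the bonds to be reduced in order are C5-N4 and C8-C9, all in the reaction `C/[N+:4]([CH2-:2])=[CH:5]/c1ccc(F)cc1.Br[C:9]#[CH:8]>>C[N:4]1[CH2:2][C:9](Br)=[CH:8][C@@H:5]1c1ccc(F)cc1`. The step drawn here, read from left to right, is a 1,3-dipolar cycloaddition of an azomethine ylide to an alkyne.

The ylide, `[CH2-:2]/[N+:4](C)=[CH:5]\c1ccc(F)cc1`, is built around N4. That nitrogen carries a methyl group and a formal positive charge. It is singly bonded to C2, a methylene end with a formal negative charge, and doubly bonded to C5. C5 bears one hydrogen and a para-fluorophenyl group, with the fluorine para to the ring carbon bonded to C5. The alkyne, `[CH:8]#[C:9]Br`, is bromoethyne: C8 bears one hydrogen, C9 bears bromine, and a triple bond joins the two carbons.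

Following the labels through to the product, `C[N:4]1[CH2:2][C:9](Br)=[CH:8][C@@H:5]1c1ccc(F)cc1`, the new bond C2-C9 joins the methylene end of the ylide to the carbon that bears bromine. The new bond C5-C8 joins the carbon that bears the para-fluorophenyl group to the carbon that bears hydrogen. C5-N4 drops to a single bond. C8-C9 drops to a double bond, with bromine remaining on C9 and hydrogen on C8. Two bonds form and none breaks, and every atom of both partners is found again in the product.

The product is a five-membered ring, running N4, C2, C9, C8, C5 and back to N4. N4 retains its methyl group and carries no formal charge in the product, and C2 carries none either. C2 is now a ring methylene between N4 and C9. C5 is a ring carbon between N4 and C8, still bearing its hydrogen and its para-fluorophenyl group, and it is drawn as a defined stereocentre.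

At the reacting carbons, then, the substitution as drawn is this: C2 bears two hydrogens, C5 bears hydrogen and the para-fluorophenyl group, C8 bears hydrogen, and C9 bears bromine. The methyl group on N4 stands next to both C2 and C5. At the transition state the reacting atoms form a ring of five atoms.

A bond's progress is the share made of its change in Wiberg bond order from end to end of the path; the energies, electronic, in the gas phase, at B3LYP-D3(BJ)/def2-SVP, count from the complex of the two partners. The barrier comes to 4.1 kcal/mol, the reaction energy to -82.9 kcal/mol. The saddle point has C5-C8 at 2.64 Å (bond order 0.15) and C2-C9 at 2.46 Å (bond order 0.20). At the saddle point the two forming bonds have come 17% of their way on the mean; its class, 126 steps computed alike, has a median of 21%, with eight of ten from 15% to 23%: this step lies inside that span. Up to a reaction energy of -67.5 kcal/mol, their median, these steps make up the more downhill half, with saddle points at a median of 19%; the other half at 22%: in this class the bonds have come less far at the saddle points of the more downhill steps; this step is of the more downhill half. Over 154 classes computed alike the classes' saddle points lie at a median of 26% in the most downhill third of the classes, by their median reaction energies (-108.0 kcal/mol to -35.0 kcal/mol), of 39% in the middle third and of 51% in the third at the uphill end (-10.0 kcal/mol to +38.3 kcal/mol); this step's class, at -67.5 kcal/mol, stands in the first third; for related steps textbooks know this direction, the more downhill the earlier the saddle point, as the Hammond postulate. Within 6 points of the median of this step's class: there lie eight of ten or more of its steps, and so much a next step of the class has to allow for; less far the more downhill that next step is.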